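`C/[CH:5]=[O+:1]/[BH3-:4]`

One bond has to be made, H4-C5, and one has to be broken, B4-H4, in the reaction `C/[CH:5]=[O+:1]/[BH3-:4]>>C[CH2:5][O:1][BH2:4]`. As drawn, from left to right, this step is a hydride shift from boron to carbon in the Lewis adduct of a borane and a carbonyl compound. The reactant holds four heavy atoms in an open chain: a methyl carbon, C5, O1 and B4. Its borane part is the parent borane: B4 bears three hydrogens, H4 among them, and its fourth bond goes to O1. Its carbonyl part is acetaldehyde: C5 bears the methyl group and one hydrogen, and is joined to O1 by a double bond. O1 carries a formal positive charge and B4 a formal negative charge. The two formal charges cancel, and the molecule as a whole is neutral. B4 and C5 share no bond. O1 stands between them, so H4 has to pass from one of the two atoms flanking O1 to the other. The C5-O1 bond drops to a single bond. The B4-O1 bond is drawn as a single bond on both sides of the reaction. The bond from the methyl carbon to C5 stays untouched, and the two hydrogens that remain on boron keep their places. New in the product is the H4-C5 bond, and the formal charges on O1 and B4 are gone. C5 now bears the methyl group, two hydrogens and O1, and is the oxygen-bound carbon of an ethoxy group. B4 now bears two hydrogens and O1. Geometries from B3LYP-D3(BJ)/def2-SVP; on them electronic energies in the gas phase, barriers from the reactant at its lowest located minimum. From B3LYP-D3(BJ)/def2-SVP to ωB97M-V/def2-TZVP this step's barrier goes from 15.9 kcal/mol to 14.1 kcal/mol: by -1.8 kcal/mol. Among the 120 steps of its class computed alike the median move is -1.8 kcal/mol; between -2.6 kcal/mol and -0.8 kcal/mol lie eight of ten: this step lies inside that span. The barrier at B3LYP-D3(BJ)/def2-SVP with the class's median added came within 1.0 kcal/mol of the barrier at ωB97M-V/def2-TZVP in eight of ten or more of these steps: allow for as much on a next step of the class. For this step the sum is 14.1 kcal/mol and the barrier at ωB97M-V/def2-TZVP 14.1 kcal/mol: 0.0 kcal/mol apart, within the allowance; taken as it is, the barrier at B3LYP-D3(BJ)/def2-SVP misses that at ωB97M-V/def2-TZVP by 1.8 kcal/mol; this step is one of the 120 steps counted.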